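`CC[C:6](C1CC1)=[O+:5][BH-:7](C)C`

A: The forecaster pictured the oxygen O5 already bound to the boron B7, and it reasoned that everything would start from that link.

B: Put the step on the table.

A: `CC[C:6](C1CC1)=[O+:5][BH-:7](C)C>>CC[C@@H:6](C1CC1)[O:5][B:7](C)C`

B: What class of step is this?

A: The step drawn here, read from left to right, is a hydride shift from boron to carbon in the Lewis adduct of a borane and a carbonyl compound.

B: In the drawing, H7-C6 forms, B7-H7 breaks and C6-O5 drops to a single bond. The reactant has a formal plus on O5 and a formal minus on B7, and the product carries neither. C6 bears an ethyl group and a cyclopropyl group. What reasoning came from these structures?

A: The forecaster reasoned that the charged oxygen would polarize the carbonyl and make C6 very electrophilic. It expected the bond from B7 to H7 to act as a hydridic donor.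

B: And the substituents?

A: The forecaster judged that the ethyl and cyclopropyl groups would do little to the barrier. It reasoned that the two methyl groups on boron would loosen the adduct and ease the release of hydride.

B: Where did that lead?

A: The forecaster concluded that the shift would be concerted, with strong relief of charge, and clearly exergonic. It expected a low barrier and an early transition state from that.

B: What geometry went with it?

A: It expected B7-H7 to sit a little above its normal length. It expected H7-C6 to stay well beyond a normal bond.

B: Now the calculation. Begin with the bond to boron.

A: The reactant has B7-H7 measuring 1.23 Å at the reactant end of the path. The optimised saddle point has B7-H7 measuring 1.27 Å at the transition state; the forecast of 1.32 Å for B7-H7 was 0.05 Å too long, which counts as a hit.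

B: And the distance to carbon at that same point?

A: The saddle point has H7-C6 measuring 1.94 Å. The forecast of 1.48 Å for H7-C6 was 0.46 Å too short. The product then has H7-C6 measuring 1.10 Å at the product end of the path.

B: How far have the bonds come in electronic terms?

A: Charges are IAO charges and bond orders are Wiberg bond orders in the IAO basis, at B3LYP-D3(BJ)/def2-SVP. The calculation gives H7-C6 with a bond order of 0.10 at the transition state and B7-H7 with a bond order of 0.79. Around the oxygen the same structure has C6-O5 with a bond order of 1.37 and B7-O5 with a bond order of 0.53.

B: As a share of the whole change?

A: H7-C6 has covered 10% of the way to its product bond order, and B7-H7 has covered 16% of the way to its product bond order. On average the two forming and breaking bonds stand at 13% of their change in bond order. As to the look of the saddle point, the blind forecast that the transition state would be early holds: the transition state is early.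

B: Where do the charges stand?

A: The reactant has a charge of -0.07 e on H7 at the reactant end of the path, a charge of 0.40 e on C6 and a charge of 0.08 e on B7. The transition state has a charge of -0.03 e on H7 at the transition state, a charge of 0.44 e on C6 and a charge of 0.14 e on B7.

B: That leaves the energies. What does the whole step release, and how high is the climb?

A: Energies are given in free energy (low modes after Grimme, 1 atm) at ωB97M-V/def2-TZVP//B3LYP-D3(BJ)/def2-SVP in the gas phase, unless something else is named, and a barrier is counted from the minimum at the reactant end of the path. For the whole step the calculation has a -34.7 kcal/mol reaction energy in free energy (low modes after Grimme, 1 atm) between the minima at the two ends of the path at ωB97M-V/def2-TZVP//B3LYP-D3(BJ)/def2-SVP in the gas phase. The climb comes out as a barrier in free energy (low modes after Grimme, 1 atm) above the minimum at the reactant end of the path at ωB97M-V/def2-TZVP//B3LYP-D3(BJ)/def2-SVP in the gas phase that comes to 13.2 kcal/mol. The blind forecast of 11.0 kcal/mol for the barrier in free energy (low modes after Grimme, 1 atm) above the minimum at the reactant end of the path at ωB97M-V/def2-TZVP//B3LYP-D3(BJ)/def2-SVP in the gas phase was 2.2 kcal/mol too low.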